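`CC(=O)OC[C@:8]1(C(F)(F)F)[CH2:4][C:3](=O)[O:1]1>>CC(=O)OC[C:8](C(F)(F)F)=[O:1].O=[C:3]=[CH2:4]`

`O=[C:3]1[CH2:4][C@@:8](C2CC2)(C(F)(F)F)[O:1]1>>O=[C:3]=[CH2:4].FC(F)(F)[C:8](C1CC1)=[O:1]`

The two reactions shown share their class: either one, taken from left to right as drawn, is a [2+2] cycloreversion of a beta-lactone to a ketene and a carbonyl compound.

The single change between the two structures is the group on C8: an acetoxymethyl group in the acetoxymethyl member, a cyclopropyl group in the cyclopropyl member. On the left-hand side of each reaction stands one molecule, a beta-lactone with a four-membered ring. The ring atoms are O1, C3, C4 and C8 in that sequence, with O1 also bonded to C8, and C3 carries the carbonyl oxygen of the lactone. On the right-hand side stand two molecules: the ketene, which contains C3 and C4 and is the same in both members, and a carbonyl compound, which contains C8 and O1 and differs between them. In both members, C4-C8 breaks and O1-C3 breaks. C4-C3 rises to a double bond in the ketene, and C8-O1 rises to a double bond in the carbonyl compound. The varied group stands directly on C8, an atom whose bonds change, on each side: on a ring carbon of the beta-lactone on the left and on the carbonyl carbon on the right. The acetoxymethyl group is joined to C8 through its methylene carbon, the cyclopropyl group through a ring carbon.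

Reaction energies are ranked with their signs, the more negative being the lower, and not ranked at 1.0 kcal/mol or less apart; for both members the reaction energy is taken between the separate, relaxed molecules of the two sides, right-hand side less left-hand side; the four numbers rest on the structures optimised in the gas phase; the level B3LYP-D3(BJ)/def2-SVP and electronic energy are common to the four reaction energies. The acetoxymethyl member's reaction energy in the gas phase amounts to 36.4 kcal/mol, the cyclopropyl member's to 31.3 kcal/mol; the cyclopropyl member's reaction energy is the lower of the two, by 5.1 kcal/mol. In a conductor-like polarizable continuum model of toluene the reaction energy of the acetoxymethyl member is 36.0 kcal/mol and that of the cyclopropyl member 31.2 kcal/mol, so that the cyclopropyl member lies 4.8 kcal/mol lower. The cyclopropyl member's reaction energy less the acetoxymethyl member's equals the energy of an exchange on paper, in which the cyclopropyl member's reaction runs forwards and the acetoxymethyl member's backwards. From the gas phase to the conductor-like model of toluene, -0.4 kcal/mol is the shift of the acetoxymethyl member's reaction energy and -0.1 kcal/mol that of the cyclopropyl member's; the difference between the two changes by 0.3 kcal/mol, from -5.1 kcal/mol to -4.8 kcal/mol. In this class, where 170 pairs of 138 reactions are counted, by size, reaction energies shift by 0.2 kcal/mol in the median and differences change by 0.2 kcal/mol; eight in ten differences change by no more than 0.5 kcal/mol; 136 pairs can be ranked in the gas phase, and in the conductor-like model of toluene the ranking is unchanged in 135, reversed in none and lost, as too close, in 1; that count includes this pair. If a further pair from the class is to be judged, estimate the difference in the conductor-like model of toluene by the one in the gas phase; eight times out of ten the two lie within 0.5 kcal/mol; the ranking is kept in 135 of 136 ranked pairs; single reaction energies are shifted no more than differences in this class: 0.2 kcal/mol against 0.2 kcal/mol in the median; whether the continuum model is right in itself, these counts do not say. This pair: a change of 0.3 kcal/mol in the difference, within the 0.5 kcal/mol that covers eight pairs in ten; the cyclopropyl member stays the lower member, in the gas phase and in the conductor-like model of toluene.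

How often such an estimate holds was counted on some computed cases of the class; for further cases it may hold less often.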